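In the tertiary amine oxide `C[C:3](CC(F)F)([CH3:5])[N+:4](C)(C)[O-:1]`, C3 bears no hydrogen: it carries N4, the methyl carbon C5, a second methyl group and a methylene group that leads on to a difluoromethyl end. N4 carries a formal positive charge, two methyl groups and O1, and O1 carries a formal negative charge. H5 is one of the three hydrogens on C5. The reacting atoms therefore lie along one connected chain: O1 on N4, N4 on C3, C3 on C5, and C5 on H5. The reaction as drawn is `C[C:3](CC(F)F)([CH3:5])[N+:4](C)(C)[O-:1]>>C[C:3](CC(F)F)=[CH2:5].C[N:4](C)[OH:1]`. The step drawn here, read from left to right, is a Cope elimination. Two bonds break, H5-C5 and C3-N4, and one new bond forms, H5-O1. The C5-C3 bond rises to a double bond. Two neutral molecules result. In the alkene `[CH2:5]=[C:3](C)CC(F)F`, C3 and C5 are now joined by the double bond, and C5 is a methylene end. In the hydroxylamine `C[N:4](C)[OH:1]`, O1 now bears the former H5, and N4 and O1 carry no formal charge. Counted from the reactant at its lowest located minimum: electronic energies, gas phase, geometries from B3LYP-D3(BJ)/def2-SVP throughout. 16.9 kcal/mol at B3LYP-D3(BJ)/def2-SVP, 18.4 kcal/mol at B3LYP-D3(BJ)/def2-TZVP: this step's barrier moves by +1.5 kcal/mol between the two. Computed alike, 81 steps of its class show a median move of +2.8 kcal/mol; between +1.5 kcal/mol and +3.7 kcal/mol fall eight of ten moves: this step lies at the lower edge of that span. The B3LYP-D3(BJ)/def2-TZVP barrier of a next step computed alike is estimated from its B3LYP-D3(BJ)/def2-SVP barrier by adding the class's median, and 1.3 kcal/mol is the allowance: in the class itself that held for eight of ten or more of the steps. This step's own two misses: 1.5 kcal/mol with nothing added, 1.3 kcal/mol with the median added (19.7 kcal/mol against 18.4 kcal/mol); the second is within the allowance. This step is one of the 81 steps counted. B3LYP-D3(BJ)/def2-TZVP puts this step's barrier too low: on the same geometries ωB97M-V/def2-TZVP gives 26.8 kcal/mol.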